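`C/[N:1]=[CH:4]/[CH:7]=[C:5](/Cl)[CH3:3]>>C[NH:1]/[CH:4]=[CH:7]\[C:5](Cl)=[CH2:3]`

`C/[N:1]=[CH:4]/[CH:7]=[C:5](/[N+](=O)[O-])[CH3:3]>>C[NH:1]/[CH:4]=[CH:7]\[C:5]([N+](=O)[O-])=[CH2:3]`

As drawn, from left to right, either reaction is a [1,5] sigmatropic shift of hydrogen from a methyl group, cis to the imine carbon and facing the lone pair of nitrogen, to the nitrogen of a 1-azadiene, giving a dienamine.

Same in the chloro member and the nitro member: the backbone. N1 carries a methyl group and is double-bonded to C4, C4 is joined to C7, and C7 is double-bonded to C5, which bears the methyl carbon C3. H3 starts on C3. In both reactions H3-N1 forms and H3-C3 breaks. Along the chain, C3-C5 rises to a double bond, C7-C4 rises to a double bond, C5-C7 drops to a single bond and C4-N1 drops to a single bond. The one change between the two: the chloro member has a chlorine on C5, the nitro member a nitro group on C5. That position is next to a reacting atom: C5 is bonded directly to C3, the atom that loses H3. In each product, N1 carries the former H3 and its methyl group, C4 and C7 are double-bonded, and C5 keeps its group and is double-bonded to the methylene carbon C3.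

The barriers are given in electronic energy, in the gas phase; two barriers that lie 1.0 kcal/mol or less apart count as too close to call; both levels use one set of geometries, optimised at B3LYP-D3(BJ)/def2-SVP; the two barriers have the same kind of zero: the reactant at its lowest located minimum.

At M06-2X/def2-TZVP the calculation gives 27.8 kcal/mol for the chloro member and 30.5 kcal/mol for the nitro member, a gap of 2.7 kcal/mol with the chloro member as the lower.

At ωB97M-V/def2-TZVP, the chloro member has a barrier of 28.5 kcal/mol and the nitro member one of 31.0 kcal/mol, a gap of 2.5 kcal/mol with the chloro member as the lower.

From M06-2X/def2-TZVP to ωB97M-V/def2-TZVP the chloro member's barrier moves by +0.7 kcal/mol and the nitro member's by +0.5 kcal/mol; the nitro member's barrier less the chloro member's makes a gap of +2.7 kcal/mol before the change and of +2.5 kcal/mol after, a move of 0.2 kcal/mol.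

With 97 pairs of 87 reactions of this class counted, 0.6 kcal/mol is the median size of a barrier's move and 0.2 kcal/mol that of a gap's; eight of ten gaps move by 0.5 kcal/mol or less; of the 62 pairs whose gap is called at M06-2X/def2-TZVP, the order at ωB97M-V/def2-TZVP is the same in 59, the reverse in none and too close to call in 3; the count takes in this pair too.

Turning to a further pair of the class, carry the gap over from M06-2X/def2-TZVP to ωB97M-V/def2-TZVP unchanged and allow 0.5 kcal/mol, which covers eight cases of ten; a barrier by itself moves by 0.6 kcal/mol in the median, at least twice as far as a gap (0.2 kcal/mol); the 0.5 kcal/mol comes from the spread of the gaps' moves and says nothing of the error of either level.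

The gap of this pair moves by 0.2 kcal/mol, which lies within the 0.5 kcal/mol that covers eight cases of ten; the chloro member has the lower barrier at M06-2X/def2-TZVP and at ωB97M-V/def2-TZVP alike: the order holds.

How often such an estimate holds was counted on some computed cases of the class; for further cases it may hold less often.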